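Groups first, in `[CH:4]#[N+:3][NH-:6].C1C[CH:9]=[C:1](C2OCCO2)C1>>C1C[C@H:9]2[NH:6][N:3]=[CH:4][C@@:1]2(C2OCCO2)C1`: C1 carries a five-membered ring with two oxygens, a cyclic acetal, and has no hydrogen. C9, its partner in the double bond, carries one hydrogen, and both atoms sit in a five-membered carbon ring. On the other molecule, C4 carries one hydrogen and is triple-bonded to N3. N3 carries no hydrogen and has the formal plus charge, while N6 carries one hydrogen and has the formal minus charge.

The step drawn here, read from left to right, is a 1,3-dipolar cycloaddition of a nitrile imine to an alkene.

C4-C1 forms and N6-C9 forms, C4-N3 drops to a double bond, and C1-C9 drops to a single bond. At the transition state the reacting atoms form a ring of five atoms. In the product C1 has four carbon neighbours.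

The forecaster reasoned that the parent dipole was a very high-energy species. Two pi bonds traded for two sigma bonds should give a strongly negative reaction energy. The dipole was expected to lose its charge separation as well. The forecaster expected C1 to temper that slightly on becoming quaternary. The barrier should start from a low value for this dipole. The forecaster thought the acetal group would leave the alkene weakly polarised. It reasoned that C4 bonding at C1 would add a cost on top.

Now the calculation. Before any energy, one convention: unless the sentence names something else, read every energy as electronic energy at ωB97M-V/def2-TZVP on geometries from B3LYP-D3(BJ)/def2-SVP in the gas phase and every barrier as measured from the separated molecules. The climb to the saddle point comes out as a barrier of 6.4 kcal/mol at ωB97M-V/def2-TZVP//B3LYP-D3(BJ)/def2-SVP in the gas phase, in electronic energy, above the separated molecules. On that climb, the blind forecast of 17.0 kcal/mol for the barrier in electronic energy above the separated molecules at ωB97M-V/def2-TZVP//B3LYP-D3(BJ)/def2-SVP in the gas phase turned out 10.6 kcal/mol too high.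

The two partners also form a complex, and that minimum is a second starting point. Counting from there yields a barrier of 13.0 kcal/mol at ωB97M-V/def2-TZVP//B3LYP-D3(BJ)/def2-SVP in the gas phase, in electronic energy, above the complex of the two partners. Counted from the complex of the two partners the barrier in electronic energy at B3LYP-D3(BJ)/def2-SVP in the gas phase is 9.8 kcal/mol higher than counted from the separated molecules. One caution: in a basis of this size each partner borrows the other's basis functions once the two are close, which lowers the complex and the transition state by a few kcal/mol against the separated molecules (basis-set superposition).

Next question: what happens when the geometries stay put and only the method changes? With the saddle point and the minima on both sides kept as optimised at B3LYP-D3(BJ)/def2-SVP, the barrier in electronic energy above the separated molecules in the gas phase comes to 3.1 kcal/mol at B3LYP-D3(BJ)/def2-SVP, 6.3 kcal/mol at B3LYP-D3(BJ)/def2-TZVP, 4.9 kcal/mol at M06-2X/6-311+G(d,p), 3.9 kcal/mol at M06-2X/6-31G(d) and 6.4 kcal/mol at ωB97M-V/def2-TZVP. Taking the shifts one at a time, with B3LYP-D3(BJ)/def2-SVP as the reference, B3LYP-D3(BJ)/def2-TZVP//B3LYP-D3(BJ)/def2-SVP gives a barrier, counted from the separated molecules, that is 3.2 kcal/mol higher, in electronic energy in the gas phase. Next, with B3LYP-D3(BJ)/def2-SVP as the reference, M06-2X/6-311+G(d,p)//B3LYP-D3(BJ)/def2-SVP gives a barrier, counted from the separated molecules, that is 1.8 kcal/mol higher, in electronic energy in the gas phase. The remaining one: with B3LYP-D3(BJ)/def2-SVP as the reference, M06-2X/6-31G(d)//B3LYP-D3(BJ)/def2-SVP moves the barrier, counted from the separated molecules, by no more than 0.8 kcal/mol, in electronic energy in the gas phase: the two values count as about the same.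

Now to where the step leads. The step has a reaction energy of -70.5 kcal/mol at ωB97M-V/def2-TZVP//B3LYP-D3(BJ)/def2-SVP in the gas phase, in electronic energy, between the separate, relaxed molecules of the two sides. The blind forecast of -44.0 kcal/mol for the reaction energy in electronic energy between the separate, relaxed molecules of the two sides at ωB97M-V/def2-TZVP//B3LYP-D3(BJ)/def2-SVP in the gas phase turned out 26.5 kcal/mol too high. The path has a reaction energy of -64.0 kcal/mol at ωB97M-V/def2-TZVP//B3LYP-D3(BJ)/def2-SVP in the gas phase, in electronic energy, between the minima at the two ends of the path. It also carries a reaction energy of -56.2 kcal/mol at B3LYP-D3(BJ)/def2-SVP in the gas phase, in electronic energy, between the minima at the two ends of the path.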